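`C=C[N:9]=[N+:4]=[N-:5].CC(=O)OCC[C:2]#[CH:8]>>C=C[n:9]1[n:4][n:5][cH:8][c:2]1CCOC(C)=O`

`C=C[N:9]=[N+:4]=[N-:5].COC(=O)CC[C:2]#[CH:8]>>C=C[n:9]1[n:4][n:5][cH:8][c:2]1CCC(=O)OC`

Read from left to right, both reactions drawn here are of one class: each is a 1,3-dipolar cycloaddition of an azide to an alkyne.

The acetoxymethyl member and the (methoxycarbonyl)methyl member differ at one place: the ester at the end of the alkyne's side chain is turned round. In the acetoxymethyl member, the end methylene of the chain is bound to the ester's single-bonded oxygen, and an acetyl group hangs from that oxygen. In the (methoxycarbonyl)methyl member, that methylene is bound to the carbonyl carbon, and the methoxy group stands at the outer end. Each alkyne is terminal: C8 carries the hydrogen and C2 carries the side chain. The azide partner is vinyl azide in both reactions, with N9 on the vinyl group, N4 in the middle and N5 at the end. In each reaction two bonds form, N9-C2 and N5-C8, and these close a five-membered ring of N9, N4, N5, C8 and C2. The drawing breaks no bond. The changed group is attached to the methylene on C2, so it stands one atom away from a reacting atom. Each product is a triazole with the vinyl group on N9, the side chain on C2 and a hydrogen on C8, and the ester of the side chain is intact.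

The numbers compared are electronic energies at B3LYP-D3(BJ)/def2-SVP; at 1.0 kcal/mol or less a gap counts as too close to call; the two barriers have one kind of zero: the separated molecules; each structure is the one optimised in the gas phase, and the solvent model is laid on it by a single point. In the gas phase, the acetoxymethyl member has a barrier of 10.7 kcal/mol and the (methoxycarbonyl)methyl member one of 12.6 kcal/mol: the acetoxymethyl member has the lower one, by 1.9 kcal/mol. The acetoxymethyl member's barrier stands at 12.2 kcal/mol and the (methoxycarbonyl)methyl member's at 14.0 kcal/mol in a conductor-like polarizable continuum model of toluene; the gap is 1.8 kcal/mol, and the lower barrier is the acetoxymethyl member's. The acetoxymethyl member's barrier moves by +1.5 kcal/mol from the gas phase to the conductor-like model of toluene, the (methoxycarbonyl)methyl member's by +1.4 kcal/mol; taken as the (methoxycarbonyl)methyl member's barrier less the acetoxymethyl member's, the gap is +1.9 kcal/mol in the gas phase and +1.8 kcal/mol in the conductor-like model of toluene, a move of 0.1 kcal/mol. Across 420 counted pairs of 327 reactions in this class, the sizes of the moves have these medians: 1.2 kcal/mol for a barrier, 0.2 kcal/mol for a gap; for eight of ten gaps the move is 0.5 kcal/mol or less; counted over the 226 pairs whose gap is called in the gas phase: the same order in the conductor-like model of toluene in 201, the other order in none, too close to call in 25; the count holds this pair too. Should a further pair of this class come up, the gap in the gas phase stands for the gap in the conductor-like model of toluene, give or take 0.5 kcal/mol in eight cases of ten; a single barrier is another matter: its median move, 1.2 kcal/mol, is at least twice the gap's, 0.2 kcal/mol; the 0.5 kcal/mol comes from the spread of the gaps' moves and holds nothing of the error of the continuum model. The gap of this pair moves by 0.1 kcal/mol, which lies within the 0.5 kcal/mol of eight in ten; and the order stands: the lower barrier is the acetoxymethyl member's in the gas phase and in the conductor-like model of toluene.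

How often such an estimate holds was counted on some computed cases of the class; for further cases it may hold less often.

B3LYP-D3(BJ)/def2-SVP puts the gas-phase barriers too low: on the same geometries ωB97M-V/def2-TZVP gives 18.0 kcal/mol for the acetoxymethyl member and 19.7 kcal/mol for the (methoxycarbonyl)methyl member.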